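Let us begin with what the forecaster has on the board: the structures, the bonds that change, the level and the medium. It has no energy and no length from the calculation, and neither do we for the moment. Here is the step as drawn: `c1(ccccc1)Cc1noc(-c2[cH:6][cH:8][c:4](cc2)N/C(S)=N/[C@@H](C)c2ccc(F)cc2)c1.[CH3:5]>>o1c(cc(Cc2ccccc2)n1)C1=[CH:6][C@H:8]([CH3:5])[C:4](N/C(=N/[C@@H](C)c2ccc(cc2)F)S)C=C1`

The drawing shows an addition of a small carbon radical to a carbon of a six-membered aromatic ring.

Let us read the drawing slowly. The methyl radical brings C5, and the ring of the substrate holds C4, C6 and C8. C8 is bonded to both C4 and C6, and the side-chain nitrogen sits on C4. One bond forms, C8-C5, and nothing breaks as drawn. In the product C4-C8 and C8-C6 are both drawn as single bonds, and C8 carries the methyl group.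

Now we follow the forecaster's thinking. The forecaster reasoned that the new bond costs part of the ring's pi system. The forecaster judged the addition to be clearly exothermic, and it expected an early transition state with a long forming bond. The nitrogen on C4 should stabilise spin density in the adduct. The forecaster mistakenly took the isoxazole ring to extend the delocalisation (that ring sits meta to C8, at a node of the radical), and it expected the barrier to fall a little below that for an unsubstituted ring. The forecaster assumed only small polar effects from a nearly neutral methyl radical.

Now we turn to the calculation. For the energies, barriers start from the isolated molecules, in gas-phase electronic energy.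

Structures and energies were computed with the neural network potential OrbMol v2.

We begin with the whole step, which carries a -18.8 kcal/mol reaction energy, between the separate, relaxed molecules of the two sides. And how high is the saddle point? This addition has a barrier of 6.7 kcal/mol, and the blind forecast of 6.5 kcal/mol for the barrier lay 0.2 kcal/mol too low. The path was followed from a single starting conformer.

Next we look at the ring around the attacked carbon. We write up C4-C8 measuring 1.39 Å at the path's reactant end beside C8-C6 of length 1.39 Å at the start of the path. The next line on the board has C4-C8 of length 1.42 Å in the transition structure and C8-C6 measuring 1.41 Å at the saddle point. Below that we put C4-C8 measuring 1.50 Å in the path's last minimum and C8-C6 measuring 1.50 Å at the product end of the path.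

That leaves the new bond itself. We write down C8-C5 measuring 1.54 Å at the end of the path. Beside it goes C8-C5 measuring 2.19 Å at the saddle point, and the forecast of 2.31 Å for C8-C5 lay 0.12 Å too long. The potential mimics ωB97M-V in def2-TZVPD. To match DFT on like steps, the energy of the separated reactants was raised by four tenths of a kcal/mol.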